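We begin with the bonds that form and break, and we put the whole step on the board: `[CoH:1]<-1(<-[C-]#[O+])(<-[C-]#[O+])(<-[P:4](C)(C)C)<-[CH2:5]=[CH:2]1[C@]1(O[C@@H]([C@@H](O)[C@H]1O)CO)c1n2c(cc1)c(ncn2)N>>[Co:1](<-[C-]#[O+])(<-[P:4](C)(C)C)([C@H:2]([CH3:5])[C@]1(O[C@@H]([C@@H](O)[C@H]1O)CO)c1n2c(c(N)ncn2)cc1)<-[C-]#[O+]`. C5-H1 forms while Co1-H1 and Co1-C5 turn into an agostic contact. The step is a hydride shift from cobalt to the end carbon of a bound alkene. At the start Co1 holds trimethylphosphine and two carbon monoxide ligands. We also see H1 on Co1 and the alkene C2-C5 held side-on, with C5 as a methylene. C2 carries one hydrogen and a sugar ring, a five-membered ring with one oxygen, hydroxyl groups and a hydroxymethyl group. The ring carbon bonded to C2 also holds a fused bicycle of five- and six-membered rings with an amino group. In the end drawing C2 is bonded to Co1 and C5 has become a methyl group carrying the former H1. Those far groups stay untouched, and our eyes stay on Co1, H1, C5 and C2. The source of both geometries and energies is the neural network potential OrbMol v2; OrbMol v2 aims to copy ωB97M-V/def2-TZVPD, and a small network taught at that level on like steps corrected energies and geometries alike. Now the board leaves us some questions. Where does the phosphine stand against H1? At the start P4 stands beside H1 on Co1, and at the end it still stands beside H1. How does the alkene sit relative to the metal hydride? At the start the alkene is already lined up with the bond from Co1 to H1. What holds the moving hydrogen at the end? The drawing omits it, but at the end H1 and C5 are still held by Co1, an agostic contact. Which spin state do we take? The complex was taken as a singlet at all three points. Did we try other ligand arrangements? Forms with the ligands rearranged were not computed. And the rest of the molecule? No other reactive group of the molecule was tested. Now we follow the shape through the three points. Co1-H1 passes from 1.48 Å at the outset to 1.50 Å at the top and to 1.76 Å at the finish. C5-H1 is 1.64 Å at the top and 1.16 Å at the finish. Co1-C5 comes to 2.11 Å at the top, against 2.19 Å at the outset and 2.21 Å at the finish. At the outset C2-C5 is 1.36 Å, at the top 1.40 Å, at the finish 1.50 Å, and at the top Co1-C2 is 2.07 Å, at the finish 1.94 Å. The angle Co1-H1-C5 measures 85° at the top, and the angle C2-Co1-H1 is 88° at the top. Now we turn to the energies. Gas-phase electronic energy is meant, counted from the starting minimum. The path crosses a saddle point 3.8 kcal/mol above the start. The barrier is that of one starting conformer. The step ends 5.5 kcal/mol below its start, which leaves 9.3 kcal/mol for the reverse step. Electronic energies contain no zero-point energy, and a hydrogen moves in this step. The calculation did not choose which carbon ends on cobalt; the drawing set it.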